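Start with what the forecaster had in front of it: the structures, the bonds that change, the level, the medium and the question. It had no number from the calculation. You get the same view, so here is the reaction as drawn: `COc1[cH:9][cH:4][c:6](cc1)Nc1nn2c(nnc2-c2ccncc2)s1.[CH3:2]>>C1C(OC)=[CH:9][C@H:4]([CH3:2])[C:6](Nc2sc3n(n2)c(nn3)-c2ccncc2)C=1`.

Read the labels with me. C2 is the methyl carbon, and C4 is a ring carbon that carries a hydrogen. C4 sits between C6 and C9. C6 bears the nitrogen that links the ring to the fused ring system, and the methoxy group stands on the ring carbon next to C9. On the right, C4 holds the methyl group as well as its hydrogen, and C4-C2 is the new bond. The change drawn is an addition of a small carbon radical to a carbon of a six-membered aromatic ring.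

So what would you expect from the structures alone? The forecaster reasoned that the new bond should more than repay what the ring gives up. It expected a step that releases energy, with an early transition state. Where would the barrier lie? The forecaster reasoned from methyl addition to plain benzene. It thought that attack next to the nitrogen should bring the barrier below that reference, because a radical at C6 would gain from the nitrogen lone pair. It judged that the neighbouring amino group should cost little, because the forming bond would be long and the methyl radical small. And the forming bond? The forecaster reasoned that an early transition state should leave C4-C2 longer than a normal single bond.

Now turn to the calculation. The origin of structures and energies is OrbMol v2 (a neural network potential). Note the convention for what comes next: gas-phase electronic energy is meant, measured from the separate molecules.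

How high is the climb? The addition of the methyl radical has a barrier that comes to 7.1 kcal/mol. The blind guess of 8.0 kcal/mol for the barrier was 0.9 kcal/mol too high. And the balance between the two sides? You get a -18.7 kcal/mol reaction energy between the separated, relaxed molecules of both sides. The path was followed from one starting conformer.

Now look at the geometry, beginning with the two ring bonds at the attacked carbon. The ring shows C4-C6 of length 1.38 Å at the start of the path and a C9-C4 distance of 1.39 Å at the reactant end. Next come a C4-C6 distance of 1.41 Å in the transition structure and a C9-C4 distance of 1.42 Å at the transition state. Then you read a C4-C6 distance of 1.50 Å in the path's last minimum, a C9-C4 distance of 1.50 Å in the path's last minimum and a C4-C2 distance of 1.54 Å in the path's last minimum.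

What about the forming bond at the transition state? The optimised structure shows C4-C2 measuring 2.20 Å at the saddle. The guess of 2.30 Å for C4-C2 was 0.10 Å too long. The potential stands in for ωB97M-V in def2-TZVPD. The energy of the separated reactants was raised by four tenths of a kcal/mol, a correction fitted to DFT on like steps.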